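I start with what is drawn. The alkene partner is `[CH2:4]=[CH:10]SCC`. Its double bond joins C10 and C4. C10 carries the sulfur of an ethylthio group and one hydrogen. C4 is a plain methylene end. The other partner is `[O:2]=[C:7]([O:3][OH:8])C(F)(F)F`, a peracid. Its carbonyl carbon C7 bears a trifluoromethyl group, the carbonyl oxygen O2, and O3. O3 is tied to O8, and O8 holds H8.

Now the products. One is `CCS[C@@H:10]1[CH2:4][O:8]1`, a three-membered ring of two carbons and one oxygen. The other is the acid `[O:3]=[C:7]([OH:2])C(F)(F)F`. I list what must happen. C4-O8 forms. C10-O8 forms. H8-O2 forms. O8-H8 breaks. O8-O3 breaks. C4-C10 drops to a single bond. C7-O2 drops to a single bond. C7-O3 rises to a double bond. That is the whole ledger: O8 goes to the alkene, H8 goes to O2.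

What would one expect from the drawing alone? The forecaster reasoned that sulfur on C10 feeds the double bond and should make it ready to attack O8. It reasoned that the trifluoromethyl group should weaken the oxygen-oxygen bond and make the peracid a strong oxygen donor. With both effects at work, the forecaster expected a barrier below that of a plain alkene with an unactivated peracid. On the sequence, the forecaster argued that positive character should end up on C10, where sulfur could stabilise it. C4 would then bond to O8 ahead of C10. The forecaster judged that so reactive a pair should give an early transition state. It pictured oxygen attack as a first stage, and the hydrogen shift and the end of the cleavage would be a second stage beyond the same single transition state.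

Now I walk the path. I need conventions before any number. For energies, what follows is electronic energy at B3LYP-D3(BJ)/def2-SVP in the gas phase wherever nothing else is named, with each barrier counted from the complex of the two partners. For the bonds, the bond orders are of Wiberg's kind, in the IAO basis and the charges are IAO charges.

Where is the top? The transition state lies at 23% of the stretch of the path in which the bonds change. I look there at the two distances from O8 to the carbons, at O8-O3, and at where H8 sits. 23% into the stretch of the path in which the bonds change, the electronic energy at B3LYP-D3(BJ)/def2-SVP in the gas phase stands at 13.6 kcal/mol above the complex of the two partners; C4-O8 is 2.07 Å long (bond order 0.30), C10-O8 is 2.39 Å long (0.14), H8-O2 is 1.81 Å long (0.09), O8-H8 is 0.99 Å long (0.77), O8-O3 is 1.78 Å long (0.56).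

On the position of that point: the blind forecast that the transition state would be early holds: judged by how far the bond changes have come, the transition state is early.

How high is it? The climb comes out as a barrier in electronic energy above the complex of the two partners at B3LYP-D3(BJ)/def2-SVP in the gas phase that comes to 13.6 kcal/mol. The single-point check on the same geometry has a barrier in electronic energy above the complex of the two partners at ωB97M-V/def2-TZVP//B3LYP-D3(BJ)/def2-SVP in the gas phase that comes to 21.6 kcal/mol. The blind forecast of 11.0 kcal/mol for the barrier in electronic energy above the complex of the two partners at B3LYP-D3(BJ)/def2-SVP in the gas phase was 2.6 kcal/mol too low.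

Next question: which of the two bonds from O8 to carbon moves when? I take them one at a time. For the methylene end, C4-O8 is half changed at 34% of the stretch of the path in which the bonds change. For the carbon that bears sulfur, C10-O8 is half changed at 78% of that stretch. As for the sequence, the blind forecast that C4-O8 would change before C10-O8 along the path holds: along the path C4-O8 changes before C10-O8.

What about the peroxide bond and the proton? For the peroxide bond, O8-O3 is half changed at 28% of the stretch of the path in which the bonds change. For the proton's arrival, H8-O2 is half changed at 86% of that stretch. Its two bonds I check against each other: along the path H8-O2 and O8-H8 change together. Against the peroxide bond, along the path O8-O3 changes before H8-O2.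

Now the far end of the stretch. I look at whether the ring is closed on both sides and on which oxygen H8 now rests. 100% into the stretch of the path in which the bonds change, the electronic energy at B3LYP-D3(BJ)/def2-SVP in the gas phase stands at 34.2 kcal/mol below the complex of the two partners; C4-O8 is 1.40 Å long (bond order 0.97), C10-O8 is 1.72 Å long (0.72), H8-O2 is 1.01 Å long (0.68), O8-H8 is 1.60 Å long (0.17), O8-O3 is 2.50 Å long (0.01).

That leaves the overall shape of the path. The blind forecast that the path would run in two stages holds: the path runs in two stages through a single transition state, with no minimum between them.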